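The same bonds hold on both sides of the step in `C1C[CH2:3][N:5]([C:1](=[O:2])[c:6]2c(cc(C#Cc3ccc(cc3)OC)c[cH:4]2)F)[CH2:7][C@@H]1O`. A methoxyphenyl group reaches through an alkyne to a fluorinated benzene ring, and the amide sits on that ring at C6, across from the alkyne. C6 has the hydrogen-bearing C4 beside it and, on its other side, the ring carbon holding fluorine. No bond forms or breaks: this is a turn about the carbon-nitrogen bond in a tertiary amide. The moving axis C1-N5 joins the carbonyl carbon to the nitrogen of a piperidine ring. C3 and C7 are the ring methylene carbons bonded to N5, and they are distinct: C7 is bonded to the ring carbon holding the hydroxyl group, while C3 lies away from that carbon. The hydroxyl-bearing stereocentre keeps its configuration throughout. A neural network potential named OrbMol v2 provided both energies and geometries. The drawing leaves several questions open. Which ring carbon stands beside O2 at each end? Where do C3 and C7 sit at the top? Does N5 keep its geometry on the way up? Does C1-N5 change length, and does the aryl ring stay still while the amide turns? How much energy does the crossing cost, and how do the ends compare?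

In the form it leaves C3 stands on the side of O2, and in the form it reaches C7 does. At the transition state C3 and C7 straddle the carbonyl plane and lean toward O2. Both torsions are read from O2 across the axis. The torsion angle O2-C1-N5-C3 goes from about 0° through 65° in the transition state to about 165°. The dihedral angle O2-C1-N5-C7 is about -165° in the form it leaves, -66° at the transition state and about -5° in the form it reaches. At the nitrogen, the three bonds to C1, C3 and C7 give the geometry. At the saddle point the total of the bond angles around N5 comes to about 340°; it is 359° in the form it leaves and 360° in the form it reaches. OrbMol v2 imitates ωB97M-V in def2-TZVPD. Along the axis itself, the bond lengths follow the same three points. In the form it leaves C1-N5 is 1.36 Å, at the transition state 1.43 Å, in the form it reaches 1.36 Å. C1-C6 is 1.50 Å in the form it leaves, 1.49 Å at the transition state and 1.50 Å in the form it reaches. The aryl ring joins the amide through C6-C1. A turn about C6-C1 comes with the motion. The tilt about C6-C1, counted from flat, goes from about 50° in the form it leaves to about 25° at the transition state and to about 50° in the form it reaches. The energies complete the walk. Counting starts at the starting minimum, with gas-phase electronic energy, except where stated. The path crosses a saddle point 17.4 kcal/mol above the start in electronic energy, and the crossing carries a free energy barrier of 17.6 kcal/mol at 298 K and one atmosphere (low modes after Grimme). The path started from one initial conformer. The end minus the start comes to 0.2 kcal/mol in electronic energy, and the two count as level. In free energy at 298 K, the end minus the start is 0.2 kcal/mol. The carbonyl can swing past the piperidine ring in either sense. Only one of the two ways over the top was computed.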